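I start with the drawing. The 3-fluorophenyl member is `F[C:5]([CH:4]=[CH2:3])=[CH2:6].Fc1cccc(C[CH:7]=[O:9])c1>>Fc1cccc(C[C@@H:7]2[CH2:3][CH:4]=[C:5](F)[CH2:6][O:9]2)c1`. The dimethylcarbamoyl member is `F[C:5]([CH:4]=[CH2:3])=[CH2:6].CN(C)C(=O)C[CH:7]=[O:9]>>CN(C)C(=O)C[C@@H:7]1[CH2:3][CH:4]=[C:5](F)[CH2:6][O:9]1`. The diene in both is `[CH2:3]=[CH:4][C:5](=[CH2:6])F`: fluorine sits on C5, and C3 and C6 are its two methylene ends. C7 is the aldehyde carbon and O9 is its oxygen. Two bonds form, C3-C7 and C6-O9. C7-O9 drops to a single bond. C3-C4 and C5-C6 each drop to a single bond, and C4-C5 rises to a double bond. A six-membered ring closes, containing C3, C4, C5, C6, O9 and C7.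

Now the one change. C7 carries a methylene in both aldehydes, and that methylene carries the varied group. One member has the 3-fluorophenyl ring there: `[O:9]=[CH:7]Cc1cccc(F)c1`. The other has the dimethylcarbamoyl group: `CN(C)C(=O)C[CH:7]=[O:9]`. The group therefore stands on no reacting atom and on no atom next to the bonds that form at C6. It stands one carbon away from C7.

The forecaster reasoned that a more electrophilic aldehyde carbon would mean a lower barrier. It argued that the amide carbonyl would pull density from C7 through the methylene. The aryl ring should withdraw only weakly at that distance. The forecaster expected the dimethylcarbamoyl member to have the lower barrier. The forecaster also guessed the size of the gap between the two barriers.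

Here the level is ωB97M-V/def2-TZVP//B3LYP-D3(BJ)/def2-SVP in the gas phase, energies are told in electronic energy and a barrier is measured from the separated molecules, save where something else is named. On the direction of the effect, the blind forecast that the dimethylcarbamoyl member would have the lower barrier holds: the barrier in electronic energy above the separated molecules at ωB97M-V/def2-TZVP//B3LYP-D3(BJ)/def2-SVP in the gas phase for the 3-fluorophenyl member, 27.5 kcal/mol, is higher than that for the dimethylcarbamoyl member, 25.9 kcal/mol. The blind forecast of 1.5 kcal/mol for the gap by which the dimethylcarbamoyl member would lie below the other, both barriers taken in electronic energy above the separated molecules at ωB97M-V/def2-TZVP//B3LYP-D3(BJ)/def2-SVP in the gas phase, came out 0.1 kcal/mol too small, which counts as a hit. In the calculation, the barrier in electronic energy above the separated molecules at ωB97M-V/def2-TZVP//B3LYP-D3(BJ)/def2-SVP in the gas phase of the 3-fluorophenyl member lies 1.6 kcal/mol above that of the dimethylcarbamoyl member.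

Now I look at each transition state. The group stands one carbon from C7. I ask about C3-C7, then about C6-O9 at the other end of the ring. How long is each, and how far has each come? By bond order is meant the Wiberg bond order in the IAO basis, at B3LYP-D3(BJ)/def2-SVP. The two members are about the same in the C3-C7 distance, the C6-O9 distance, the share of its change in bond order that C3-C7 has made and the share of its change in bond order that C6-O9 has made, all at the transition state. For the position along the path, the transition state is central in both members.

Where does the step end? The products are `FC1=CC[C@@H](Cc2cccc(F)c2)OC1` and `CN(C)C(=O)C[C@@H]1CC=C(F)CO1`. The reaction energy in electronic energy between the separate, relaxed molecules of the two sides at ωB97M-V/def2-TZVP//B3LYP-D3(BJ)/def2-SVP in the gas phase for the dimethylcarbamoyl member, -26.8 kcal/mol, and that for the 3-fluorophenyl member, -27.4 kcal/mol, are about the same.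

I finish with the same two barriers from the method that made the geometries. The barrier in electronic energy above the separated molecules at B3LYP-D3(BJ)/def2-SVP in the gas phase for the dimethylcarbamoyl member, 18.2 kcal/mol, is lower than that for the 3-fluorophenyl member, 20.0 kcal/mol.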